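Two molecules stand at the start of this case, `c1ccc([N-:5][N+:6]#[CH:3])cc1` and `C[C:9]#[C:1]c1ccoc1`. The first is a nitrile imine. Its terminal carbon C3 carries only hydrogen, N6 stands in the middle of the chain, and the other terminus N5 carries a phenyl group. The second is an internal alkyne whose two carbons bear different groups: C9 carries a methyl group and C1 carries a furan ring, attached through a ring carbon. Each end of the three-atom chain must find one alkyne carbon, and this can happen in two ways.

Path 1 is drawn as `c1ccc([N-:5][N+:6]#[CH:3])cc1.C[C:9]#[C:1]c1ccoc1>>C[c:9]1[cH:3][n:6][n:5](-c2ccccc2)[c:1]1-c1ccoc1`. Here C3-C9 forms and N5-C1 forms. In its product, `Cc1cnn(-c2ccccc2)c1-c1ccoc1`, the furan ring stands on the ring carbon beside the phenyl-bearing nitrogen, and the methyl-bearing carbon stands beside the ring carbon that keeps its hydrogen. Path 2 is drawn as `c1ccc([N-:5][N+:6]#[CH:3])cc1.C[C:9]#[C:1]c1ccoc1>>C[c:9]1[n:5](-c2ccccc2)[n:6][cH:3][c:1]1-c1ccoc1`. Here C3-C1 forms and N5-C9 forms. Its product, `Cc1c(-c2ccoc2)cnn1-c1ccccc1`, has the methyl group beside the phenyl-bearing nitrogen and the furan ring beside the ring carbon that keeps its hydrogen. Two bonds form on each path, none is drawn as breaking, and each product is a pyrazole. The same five atoms enter the ring on both paths, and the two paths differ in the pairing of their ends.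

The forecaster reasoned that the furan ring would polarise the alkyne and that C9 would carry the larger frontier coefficient. It reasoned that C3 would carry the larger coefficient on the other molecule. The forecaster argued that matching large with large would join C3 to C9 and N5 to C1. It argued that path 2 would pair the ends the wrong way round. A weak pull the other way was expected from the furan ring meeting the phenyl-bearing N5 on path 1. The forecaster thought that the slender furan ring and the unsubstituted C3 would keep that pull small. The forecaster expected that path 1 would have the lower barrier. It reasoned that the opposing pull would take back part of the electronic preference and leave a gap between the barriers.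

Unless something else is named, barriers are counted from the separated molecules and given in electronic energy, in the gas phase, at ωB97M-V/def2-TZVP//B3LYP-D3(BJ)/def2-SVP. On the ordering of the two paths, the blind forecast that path 1 would have the lower barrier holds: the barrier in electronic energy above the separated molecules at ωB97M-V/def2-TZVP//B3LYP-D3(BJ)/def2-SVP in the gas phase on path 2, 10.4 kcal/mol, is higher than that on path 1, 8.8 kcal/mol. The blind forecast of 2.0 kcal/mol for the gap by which path 1 would lie below the other, both barriers taken in electronic energy above the separated molecules at ωB97M-V/def2-TZVP//B3LYP-D3(BJ)/def2-SVP in the gas phase, came out 0.4 kcal/mol too large, which counts as a hit.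

Each path passes through a transition state in which the reacting atoms form a ring of five atoms. Charges are IAO charges and bond orders are Wiberg bond orders in the IAO basis, at B3LYP-D3(BJ)/def2-SVP. The transition state is early in both paths. In the optimised structure on the way to the first pyrazole, C3-C9 has covered 19% of the way to its product bond order at the transition state of path 1, and N5-C1 has covered 9% of the way to its product bond order. The second pyrazole has its own pair of new bonds: C3-C1 has covered 19% of the way to its product bond order at the transition state of path 2, and N5-C9 has covered 13% of the way to its product bond order.

Path 1 is favoured over path 2, of the paths computed. As for the size of the margin, the barrier in electronic energy above the separated molecules at ωB97M-V/def2-TZVP//B3LYP-D3(BJ)/def2-SVP in the gas phase of path 2 lies 1.6 kcal/mol above that of path 1.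

What sets the two transition states apart? The phenyl-bearing nitrogen is one place to look, and there the charge on N5 at the transition state of path 1, -0.20 e, and that at the transition state of path 2, -0.21 e, are about the same. At the terminal carbon of the chain, the calculation has C3 with a charge of -0.12 e at the transition state of path 1 and C3 with a charge of -0.10 e at the transition state of path 2. The alkyne carbons on path 1 show C9 with a charge of -0.05 e at the transition state of path 1 and C1 with a charge of -0.05 e. Those on path 2 show C1 with a charge of -0.09 e at the transition state of path 2 and C9 with a charge of -0.01 e.

The two pyrazoles can be set side by side as well: the reaction energy in electronic energy between the separate, relaxed molecules of the two sides at ωB97M-V/def2-TZVP//B3LYP-D3(BJ)/def2-SVP in the gas phase on path 1, -106.6 kcal/mol, and that on path 2, -107.3 kcal/mol, are about the same. A second pair of barriers comes from the geometry calculation itself: the barrier in electronic energy above the separated molecules at B3LYP-D3(BJ)/def2-SVP in the gas phase on path 1, 4.2 kcal/mol, is lower than that on path 2, 7.4 kcal/mol.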